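`N#C/[CH:2]=[CH:7]\[CH:9]=[CH2:6].FC(F)(F)[CH:8]=[O:5]>>N#C[C@H:2]1[CH:7]=[CH:9][CH2:6][C@@H:8](C(F)(F)F)[O:5]1`

`CC(=O)O/[CH:2]=[CH:7]\[CH:9]=[CH2:6].FC(F)(F)[CH:8]=[O:5]>>CC(=O)O[C@H:2]1[CH:7]=[CH:9][CH2:6][C@@H:8](C(F)(F)F)[O:5]1`

Taken from left to right as drawn, the one reaction is a hetero-Diels-Alder reaction of a diene with a heterodienophile and so is the other.

The cyano member carries a cyano group on C2 and the acetoxy member an acetoxy group there, and that is the whole difference between the two drawings. On the left-hand side of each reaction stand two molecules: an open-chain diene running C2, C7, C9, C6, with double bonds C7-C2 and C6-C9 and a methylene end at C6, and an aldehyde with its carbonyl C8-O5 and a trifluoromethyl group on C8. On the right-hand side stands one molecule, a six-membered ring of C2, C7, C9, C6, C8 and O5. Two bonds are new in both reactions: C6-C8 and C2-O5. No bond is lost outright. C8-O5 drops to a single bond, and so do C7-C2 and C6-C9, while C9-C7 rises to a double bond. The changed group sits directly on C2 on both sides, an atom whose bonds change. On the left-hand side C2 is an end carbon of the diene; on the right-hand side it is the ring carbon bonded to O5. The cyano group joins C2 through its carbon, the acetoxy group through its single-bonded oxygen.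

Lower means more negative or less positive, and a lower member is named only where the two differ by more than 1.0 kcal/mol; the four numbers rest on the structures optimised at B3LYP-D3(BJ)/def2-SVP, on which the harmonic frequencies are computed at the same level; the reaction energies compared come from the single level B3LYP-D3(BJ)/def2-SVP, for the gas phase; right-hand side less left-hand side, taken between the separate, relaxed molecules of the two sides: that is either member's reaction energy; the conditions behind a free energy are an ideal gas at 1 atm for each molecule, and 298.15 K; two molecules end as one in both reactions: translation and rotation are given up for vibration, a loss of entropy that the free energy counts and the electronic energy does not.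

The cyano member's reaction energy in electronic energy amounts to -26.1 kcal/mol, the acetoxy member's to -38.4 kcal/mol; the two differ by 12.3 kcal/mol, with the acetoxy member the lower.

The cyano member has a reaction energy of -7.3 kcal/mol in free energy, the acetoxy member one of -18.1 kcal/mol: the acetoxy member is lower in reaction energy by 10.8 kcal/mol.

Run the acetoxy member's reaction forwards and the cyano member's backwards, on paper: the energy of that exchange is the acetoxy member's reaction energy less the cyano member's.

Between electronic energy and free energy the shifts in reaction energy are +18.8 kcal/mol for the cyano member, +20.3 kcal/mol for the acetoxy member; the difference reads -12.3 kcal/mol in electronic energy and -10.8 kcal/mol in free energy and so changes by 1.5 kcal/mol.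

The count for this class covers 479 pairs built from 470 reactions: one reaction energy shifts by 18.9 kcal/mol and a pair's difference by 0.3 kcal/mol (median sizes); in eight pairs out of ten the difference changes by 0.7 kcal/mol at most; a lower member can be named in electronic energy in 337 pairs: in free energy the same member is lower in 317, the other in none, and the call is too close in 20; that count includes this pair.

In the case of one more pair from this class, estimate the difference in free energy by the one in electronic energy; eight times out of ten the two lie within 0.7 kcal/mol; in 317 of the 337 ranked pairs the lower member stays the same; for a single reaction energy the median shift is 18.9 kcal/mol, two times the difference's 0.3 kcal/mol or more; agreement between the two settings is counted; the accuracy of the harmonic treatment is a separate matter.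

Held against that rule, this pair's difference changes by 1.5 kcal/mol, outside the rule's 0.7 kcal/mol; and the acetoxy member keeps the lower reaction energy from electronic energy to free energy.

How often such an estimate holds was counted on some computed cases of the class; for further cases it may hold less often.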